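Let us put on the board what the forecaster could see, and what it could not. It had the two drawn structures, `C=[C:1]=[CH:5][CH:7]([OH:3])C=O` and `C=C(O)/C=C/C=O`, the list of bonds that change, and the level and the medium. It had no number of the calculation.

We read the drawing ourselves. O3 is the hydroxyl oxygen and it sits on C7, the carbon that also bears the aldehyde group. C7 is joined to C5, and C5 to C1, the middle carbon of the allene. In the product the hydroxyl group sits on C1. C1-O3 forms and C7-O3 breaks. C1-C5 drops to a single bond, and C5-C7 rises to a double bond. No hydrogen moves. The reacting atoms C1, C5, C7 and O3 form a ring of four atoms at the transition state.

Now the reasoning toward the guesses. The forecaster reasoned that the oxygen would have to stay partly bonded to both carbons while the allene bends. It expected poor overlap in so small a ring, and it expected the barrier to be high for that reason. The forecaster thought that the aldehyde group on C7 would work against positive charge there, and it reasoned that this would keep the barrier up. The forecaster argued that attack at the middle allene carbon should be helped by an allyl-like fragment over C1, C5 and C7. It expected both carbon-oxygen distances to be stretched at the transition state. The breaking bond was expected to be the shorter of the two, because the forecaster pictured the oxygen leaving a saturated carbon and approaching a linear carbon that would also have to bend. The forecaster judged that the step should release energy, and it reasoned that the ring geometry would pull the other way. From these two pulls it expected a transition state midway along the path.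

We turn to the optimised saddle point, and we take the new bond to begin with. The calculation finds C1-O3 at 1.73 Å at the transition state. The forecast of 1.98 Å for C1-O3 came out 0.25 Å too long. For scale we write next to it C1-O3 at 1.36 Å at the product end of the path.

Then the old bond. At the saddle point we have C7-O3 at 1.75 Å at the transition state, and it started as C7-O3 at 1.40 Å at the reactant end of the path. On this length, the blind forecast of 1.90 Å for C7-O3 at the transition state came out 0.15 Å too long, which counts as a hit.

How far have the bonds come? A word on conventions: charges are IAO charges and bond orders are Wiberg bond orders in the IAO basis, at B3LYP-D3(BJ)/def2-SVP. In these terms C1-O3 stands at 53% of its change in bond order at the transition state, and C7-O3 stands at 41% of its change in bond order. The carbon skeleton shows C1-C5 with a bond order of 1.48 and C5-C7 with a bond order of 1.21. We also note that the two forming and breaking bonds have made 47% of their change in bond order on average. As to where the saddle point lies on the path, the blind forecast that the transition state would be central holds: this is a central transition state.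

What remains is the height of the climb. Our convention for energies: unless something else is named, an energy here is an electronic energy at M06-2X/def2-TZVP on geometries from B3LYP-D3(BJ)/def2-SVP in the gas phase, and a barrier is counted from the minimum at the reactant end of the path. The two ends of the path are separated by a reaction energy of -21.2 kcal/mol in electronic energy between the minima at the two ends of the path at M06-2X/def2-TZVP//B3LYP-D3(BJ)/def2-SVP in the gas phase. For the barrier we write all three levels on the board: with the saddle point and the minima on both sides kept as optimised at B3LYP-D3(BJ)/def2-SVP, the barrier in electronic energy above the minimum at the reactant end of the path in the gas phase comes to 62.3 kcal/mol at B3LYP-D3(BJ)/def2-SVP, 66.4 kcal/mol at ωB97M-V/def2-TZVP and 70.4 kcal/mol at M06-2X/def2-TZVP. Set against the last of these, the blind forecast of 44.0 kcal/mol for the barrier in electronic energy above the minimum at the reactant end of the path at M06-2X/def2-TZVP//B3LYP-D3(BJ)/def2-SVP in the gas phase came out 26.4 kcal/mol too low.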